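Notes on what sits at the reacting atoms, straight from the drawing: `[CH:8]#[N+:7][NH-:2].Clc1cccc([C:4]#[N:9])c1>>Clc1cccc(-[c:4]2[nH:2][n:7][cH:8][n:9]2)c1`. As drawn, from left to right, this step is a 1,3-dipolar cycloaddition of a nitrile imine to a cyano group. The nitrile imine `[CH:8]#[N+:7][NH-:2]` is a chain of three heavy atoms, C8, N7 and N2. C8 carries one hydrogen and a triple bond to N7; N7 bears the formal plus charge; N2 carries one hydrogen and the formal minus charge. Neither end has a substituent beyond its hydrogen. The other molecule, `[N:9]#[C:4]c1cccc(Cl)c1`, is a benzene ring with a chlorine and a cyano group meta to each other: the cyano carbon C4 sits directly on the ring, and the cyano nitrogen N9 is the terminal atom, with nothing else on it. Two bonds form: C8-N9 joins the carbon end of the nitrile imine to the cyano nitrogen, and N2-C4 joins its nitrogen end to the cyano carbon. The product `Clc1cccc(-[c:4]2[n:9][cH:8][n:7][nH:2]2)c1` is neutral and holds a five-membered ring running C4, N2, N7, C8, N9, with three nitrogens and two carbons. In that ring C8-N7 and N9-C4 are drawn as double bonds, each a triple bond in the reactants. As its zero a barrier has the separated molecules; no structure was relaxed in a solvent model: each such model acts on the gas-phase geometries as they are; barriers are told in electronic energy, at B3LYP-D3(BJ)/def2-SVP. The barrier of this step is 6.0 kcal/mol in the gas phase, 8.6 kcal/mol in a conductor-like polarizable continuum model of toluene; the shift with the change of medium is +2.6 kcal/mol. Looking at all 48 counted steps of this class, the same change of medium shifts the barrier by +2.1 kcal/mol in the median, and by +1.2 kcal/mol to +2.6 kcal/mol in eight of ten; this step belongs to those counted and lies at the upper edge of that span. Turning to a further step of this class, its barrier in the gas phase plus 2.1 kcal/mol stands for the one in the conductor-like model of toluene; the margin on that is 0.9 kcal/mol, the farthest that the span runs from its median; the margin is on the shift alone, not on how true the continuum model is. Worked through for this step, 6.0 kcal/mol plus 2.1 kcal/mol equals 8.1 kcal/mol; the barrier computed in the conductor-like model of toluene is 8.6 kcal/mol, and that leaves 0.5 kcal/mol, inside the margin; the barrier in the gas phase, left as it is, lies 2.6 kcal/mol from the value computed in the conductor-like model of toluene.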